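Notes to self, groups first, straight off the drawing: `COC(=O)[C:3]#[N+:4][N-:9]C.C[C:5]#[CH:8]>>COC(=O)[c:3]1[n:4][n:9](C)[c:5](C)[cH:8]1`. The step drawn here, read from left to right, is a 1,3-dipolar cycloaddition of a nitrile imine to an alkyne.

C3 carries the methyl ester group through its carbonyl carbon and has a triple bond to N4. N4 has the formal plus charge and bears no substituent: its two neighbours are C3 and N9. N9 has the formal minus charge and bears a methyl group. So the three-atom chain C3, N4, N9 has the ester at one end, a methyl at the other, and a bare atom in the middle.

The partner is propyne. C5 and C8 share its triple bond, C5 carries a methyl group, and C8 carries a hydrogen. The two ends of the alkyne differ, and the drawing pairs them in one particular way: the ester-bearing C3 meets the hydrogen-bearing C8, and the methyl-bearing N9 meets the methyl-bearing C5.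

Two bonds form, C3-C8 and N9-C5. No atom leaves either molecule. At the saddle point the reacting atoms C3, N4, N9, C5 and C8 form a ring of five atoms.

The product is a pyrazole. Neither drawn triple bond stays triple: the carbon-nitrogen one and the carbon-carbon one are now bonds of the ring. The formal charges on N4 and N9 are gone too. The ester on C3 and the hydrogen on C8 now sit on neighbouring ring atoms, and so do the methyl groups on N9 and C5.

Geometries from B3LYP-D3(BJ)/def2-SVP; on them electronic energies in the gas phase, barriers from the separated molecules. 9.3 kcal/mol at B3LYP/def2-SVP, 3.7 kcal/mol at B3LYP-D3(BJ)/def2-SVP: this step's barrier moves by -5.6 kcal/mol between the two. Eight of ten of the 103 steps of its class computed alike show a move between -7.5 kcal/mol and -4.8 kcal/mol, with a median of -5.8 kcal/mol: this step lies inside that span. In eight of ten or more of these steps the class's median, added to the barrier at B3LYP/def2-SVP, gave the barrier at B3LYP-D3(BJ)/def2-SVP to within 1.7 kcal/mol: on a next step of the class computed alike allow for that much. For this step the sum is 3.5 kcal/mol and the barrier at B3LYP-D3(BJ)/def2-SVP 3.7 kcal/mol: 0.2 kcal/mol apart, within the allowance; without the median added the miss is 5.6 kcal/mol; this step is one of the 103 steps counted.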